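`Fc1ccccc1[C:8]1=[CH:6][C@@H:7]([SiH3:9])[CH:3]=[CH:1]1`

The reactant carries two groups on a five-membered carbon ring: a silyl group, Si9, on the saturated carbon C7, and a fluorophenyl group on C8. C7 is bonded to C6 and C3, and C8 is bonded to C6 and C1. The double bonds as drawn are C8-C6 and C3-C1, and C3 bears a hydrogen as its only substituent. The step is drawn as `Fc1ccccc1[C:8]1=[CH:6][C@@H:7]([SiH3:9])[CH:3]=[CH:1]1>>Fc1ccccc1[C:8]1=[CH:1][C@H:3]([SiH3:9])[CH:7]=[CH:6]1`. On the right-hand side the silyl group stands on C3, and the fluorophenyl group stands on C8 as before. Comparing the two sides, Si9-C3 forms, Si9-C7 breaks, C7-C6 rises to a double bond, C1-C8 rises to a double bond, C3-C1 drops to a single bond and C8-C6 drops to a single bond.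

The step drawn here, read from left to right, is a [1,5]-sigmatropic shift of a silyl group around a cyclopentadiene ring.

The forecaster reasoned that the silicon would only have to lean across the one ring edge between C7 and C3. It thought a large silicon atom would bridge two carbons comfortably. It reasoned that this shift would be easier than the corresponding hydrogen shift. The forecaster judged that the aryl group on C8 would create no asymmetry strong enough to put one bond change clearly ahead of the other. From such a near-degenerate migration one would expect the bond to C3 to form at the same time as the bond to C7 breaks. One would also expect a single stage and a transition state midway along the path.

For the energies that now enter, unless something else is named, an energy here is an electronic energy at B3LYP-D3(BJ)/def2-SVP in the gas phase, and a barrier is counted from the minimum at the reactant end of the path. For the two silicon-carbon bonds, by bond order is meant the Wiberg bond order in the IAO basis, by charge the IAO charge. On the climb, Si9 is the atom to watch, between C3 and C7: 25% into the stretch of the path in which the bonds change, the electronic energy at B3LYP-D3(BJ)/def2-SVP in the gas phase stands at 8.0 kcal/mol above the minimum at the reactant end of the path; Si9-C3 is 2.39 Å long (bond order 0.15), Si9-C7 is 1.99 Å long (0.70).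

Where does the transition state lie? The transition state lies at 50% of the stretch of the path in which the bonds change. The blind forecast that the transition state would be central holds: judged by how far the bond changes have come, the transition state is central. The calculation finds a barrier in electronic energy above the minimum at the reactant end of the path at B3LYP-D3(BJ)/def2-SVP in the gas phase that comes to 14.1 kcal/mol. Beside it stands a barrier in electronic energy above the minimum at the reactant end of the path at ωB97M-V/def2-TZVP//B3LYP-D3(BJ)/def2-SVP in the gas phase that comes to 12.8 kcal/mol. On the height of the climb, the blind forecast of 14.0 kcal/mol for the barrier in electronic energy above the minimum at the reactant end of the path at B3LYP-D3(BJ)/def2-SVP in the gas phase came out 0.1 kcal/mol too low, which counts as a hit.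

Where along the path does each of Si9-C3 and Si9-C7 reach the midpoint of its change? Si9-C3 reaches half of its change at 50% of the stretch of the path in which the bonds change; Si9-C7 reaches half of its change at 50% of that stretch. The blind forecast that the two bonds would change together along the path is left without a verdict here. For the profile as a whole, the forecast that the path would run in one stage holds: the path has a single stage.

Beyond the transition state, the bonds at Si9 remain the ones to read: 75% into the stretch of the path in which the bonds change, the electronic energy at B3LYP-D3(BJ)/def2-SVP in the gas phase stands at 7.6 kcal/mol above the minimum at the reactant end of the path; Si9-C3 is 1.99 Å long (bond order 0.71), Si9-C7 is 2.39 Å long (0.15). The point at 75% of that stretch is not the path's end: its energy stands 8.1 kcal/mol above the minimum at the product end of the path. The step has a reaction energy in electronic energy between the minima at the two ends of the path at B3LYP-D3(BJ)/def2-SVP in the gas phase that comes to -0.5 kcal/mol.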